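In `[N-:8]=[N+:3]=[O:2].C=CC(=O)OC[CH:9]=[CH2:4]>>C=CC(=O)OC[C@H:9]1[O:2][N:3]=[N:8][CH2:4]1`, two bonds have to be made, O2-C9 and N8-C4, and no link between atoms is lost. O2-N3 drops to a single bond, and C9-C4 drops to a single bond, while N8 and N3 are drawn doubly bonded on both sides. The formal charges on N8 and N3 are gone in the product, where C9, O2, N3, N8 and C4 make up a five-membered ring. C9 keeps its methylene link to the ester oxygen, C4 is the methylene end of the reacting alkene, and the carbon-carbon double bond next to the ester carbonyl stays as drawn.

As drawn, from left to right, this step is a 1,3-dipolar cycloaddition of nitrous oxide to an alkene.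

At the saddle point the reacting atoms form a ring of five atoms. That saddle point and the minima on both sides were optimised at B3LYP-D3(BJ)/def2-SVP, and every other level here is a single point on those geometries. Two questions are open. How high is the barrier at each level, and what does each level give for the reaction energy?

The setting, unless another is named: electronic energy, B3LYP-D3(BJ)/def2-SVP, the gas phase, with a barrier measured from the separated molecules.

The geometry's own level places the saddle point at a 21.8 kcal/mol barrier above the separated molecules, in electronic energy at B3LYP-D3(BJ)/def2-SVP in the gas phase. For the two ends of the step, it yields a reaction energy that comes to -9.6 kcal/mol between the separate, relaxed molecules of the two sides, in electronic energy at B3LYP-D3(BJ)/def2-SVP in the gas phase.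

What remains of the barrier once the dispersion term is taken off? The calculation arrives at a 26.8 kcal/mol barrier above the separated molecules, in electronic energy at B3LYP/def2-SVP//B3LYP-D3(BJ)/def2-SVP in the gas phase. The ends of the step then stand at a reaction energy that comes to -5.3 kcal/mol between the separate, relaxed molecules of the two sides, in electronic energy at B3LYP/def2-SVP//B3LYP-D3(BJ)/def2-SVP in the gas phase. At B3LYP-D3(BJ)/def2-SVP, in electronic energy, the D3(BJ) dispersion term lowers the barrier, counted from the separated molecules, by 5.0 kcal/mol.

Another basis set on this dispersion-free level is the next case, and it brings a 23.8 kcal/mol barrier above the separated molecules, in electronic energy at B3LYP/6-31G(d)//B3LYP-D3(BJ)/def2-SVP in the gas phase. Its companion value is a reaction energy that comes to -10.8 kcal/mol between the separate, relaxed molecules of the two sides, in electronic energy at B3LYP/6-31G(d)//B3LYP-D3(BJ)/def2-SVP in the gas phase. With B3LYP-D3(BJ)/def2-SVP as the reference, B3LYP/6-31G(d)//B3LYP-D3(BJ)/def2-SVP gives a barrier, counted from the separated molecules, that is 2.0 kcal/mol higher, in electronic energy in the gas phase.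

A different functional on the basis set of the geometry's own level comes next, with a 22.6 kcal/mol barrier above the separated molecules, in electronic energy at PBE0-D3(BJ)/def2-SVP//B3LYP-D3(BJ)/def2-SVP in the gas phase. The step's balance there is a reaction energy that comes to -14.1 kcal/mol between the separate, relaxed molecules of the two sides, in electronic energy at PBE0-D3(BJ)/def2-SVP//B3LYP-D3(BJ)/def2-SVP in the gas phase. With B3LYP-D3(BJ)/def2-SVP as the reference, PBE0-D3(BJ)/def2-SVP//B3LYP-D3(BJ)/def2-SVP moves the barrier, counted from the separated molecules, by no more than 0.8 kcal/mol, in electronic energy in the gas phase: the two values count as about the same.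

Two levels remain, and they share a basis set of their own. One of them assigns the saddle point a 27.7 kcal/mol barrier above the separated molecules, in electronic energy at ωB97M-V/def2-TZVP//B3LYP-D3(BJ)/def2-SVP in the gas phase. The ends of the step lie apart by a reaction energy that comes to -12.9 kcal/mol between the separate, relaxed molecules of the two sides, in electronic energy at ωB97M-V/def2-TZVP//B3LYP-D3(BJ)/def2-SVP in the gas phase. With B3LYP-D3(BJ)/def2-SVP as the reference, ωB97M-V/def2-TZVP//B3LYP-D3(BJ)/def2-SVP gives a barrier, counted from the separated molecules, that is 5.9 kcal/mol higher, in electronic energy in the gas phase.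

The other gives a 30.2 kcal/mol barrier above the separated molecules, in electronic energy at ωB97X-D/def2-TZVP//B3LYP-D3(BJ)/def2-SVP in the gas phase. Beside it stands a reaction energy that comes to -9.1 kcal/mol between the separate, relaxed molecules of the two sides, in electronic energy at ωB97X-D/def2-TZVP//B3LYP-D3(BJ)/def2-SVP in the gas phase. With B3LYP-D3(BJ)/def2-SVP as the reference, ωB97X-D/def2-TZVP//B3LYP-D3(BJ)/def2-SVP gives a barrier, counted from the separated molecules, that is 8.4 kcal/mol higher, in electronic energy in the gas phase.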